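In the reaction `C[C@H]1O[C@@H](O[C@](C)(CC[C@@H]2[C@@]3(C)CCCC(C)(C)[C@@H]3CC[C@@]2(C)O)[CH:9]=[CH2:4])[C@H](O)[C@@H](O)[C@H]1O.Fc1ccc([C:5]#[N+:1][O-:2])cc1>>C[C@H]1O[C@@H](O[C@](C)(CC[C@@H]2[C@@]3(C)CCCC(C)(C)[C@@H]3CC[C@@]2(C)O)[C@@H:9]2[CH2:4][C:5](c3ccc(F)cc3)=[N:1][O:2]2)[C@H](O)[C@@H](O)[C@H]1O`, the alkene carbon C4 is a terminal methylene group, and C9 bears one hydrogen and a quaternary carbon. That quaternary carbon carries a methyl group, the oxygen that ties it to the sugar ring, and a chain to a carbon framework of two fused rings with a hydroxyl group. In the other reactant, C5 carries the fluorophenyl ring and is triply bonded to N1, which has a positive formal charge, while O2 has a negative one. This is a cycloaddition of a nitrile oxide to a terminal alkene. Two bonds form: C4-C5 and C9-O2. No bond breaks as drawn. In the product, C4-C9 is a single bond and C5-N1 a double bond. The product holds a five-membered ring with one nitrogen and one oxygen in it. Energies and coordinates were taken from OrbMol v2, which is a neural network potential. The potential was trained to match ωB97M-V/def2-TZVPD. Energies and geometries both carry a correction from a small network trained on similar steps at the potential's target DFT level.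

How long are the two new bonds at the saddle point, and which of them has come further? What has happened to the bonds present in the reactants? Which partner gives up charge, and what is the barrier? The saddle point shows lengths of 2.17 Å for C4-C5 and 2.34 Å for C9-O2. For comparison, the product side has a C4-C5 length of 1.51 Å in the path's last minimum and a C9-O2 distance of 1.44 Å at the product end. Here GFN2-xTB supplied charges and Wiberg bond orders. The new bonds carry a C4-C5 bond order of 0.26 in the transition state and a C9-O2 bond order of 0.17. Of the bonds present in the reactants, the calculation shows a C4-C9 bond order of 1.70, a C5-N1 bond order of 2.06 and an N1-O2 bond order of 1.39. On the question of charge, the substrate has given up electron density at the transition state, and the fluorophenyl nitrile oxide has taken up electron density at the transition state.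

Now the energies: barriers count from the separated molecules, in gas-phase electronic energy. The computation returns an 8.9 kcal/mol barrier. The step closes with an energy change of -55.3 kcal/mol between the separated, relaxed molecules of the two sides. The barrier comes from one initial conformer.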